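Which bonds change in the step `COc1cc[c:9]([O:3][C:8](SC)=[S:6])cc1>>COc1cc[c:9]([S:6][C:8](SC)=[O:3])cc1`, how far does its barrier differ between two kinds of calculation, and what does its class allow for on a next step?

C9-S6 has to be made and C9-O3 has to be broken. The step drawn here, read from left to right, is a 1,3 shift of an aryl group from oxygen to sulfur in O-aryl thiono compounds. The reactant `COc1cc[c:9]([O:3][C:8](=[S:6])SC)cc1` is a benzene ring with two substituents para to each other: a methoxy group, and at the ring carbon C9 the oxygen O3. O3 links C9 to C8, a carbon with three neighbours: O3, the doubly bonded sulfur S6, and the sulfur of a methylsulfanyl group. The four reacting atoms form the chain C9, O3, C8, S6, with S6 at its far end from C9. In the same step, O3-C8 rises to a double bond and C8-S6 drops to a single bond. In the product `COc1cc[c:9]([S:6][C:8](=[O:3])SC)cc1`, the ring carbon C9 now bears sulfur, and C8 is a carbonyl carbon between two sulfur atoms.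

Counted from the reactant at its lowest located minimum: electronic energies, gas phase, geometries from B3LYP-D3(BJ)/def2-SVP throughout. At B3LYP-D3(BJ)/def2-SVP this step's barrier is 42.2 kcal/mol, at ωB97M-V/def2-TZVP 44.0 kcal/mol: a move by +1.8 kcal/mol. In its class 253 steps are computed alike, median move +1.6 kcal/mol; eight of ten moves range from +1.0 kcal/mol to +2.2 kcal/mol: this step lies inside that span. The barrier at ωB97M-V/def2-TZVP of a next step computed alike is estimated by its barrier at B3LYP-D3(BJ)/def2-SVP with the class's median added, give or take 0.6 kcal/mol: in eight of ten cases or more a counted step stayed within the allowance. The bare distance between this step's two barriers is 1.8 kcal/mol; the sum comes to 43.8 kcal/mol with the median, 0.2 kcal/mol away: within the allowance. This step is itself among the 253 steps counted.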